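In `C#[C:1][CH2:6][NH2:3].CC(C)[C:9](C)=[O:7]>>[NH:3]=[CH2:6].C#[C:1][C:9](C)(C(C)C)[OH:7]` the bonds that have to be made and broken go by their atom labels: C9-C1 and O7-H3 form, C6-C1 and N3-H3 break. In this step a carbon-carbon bond forms, a hydrogen-oxygen bond forms, a carbon-carbon bond breaks, a hydrogen-nitrogen bond breaks, a carbon-nitrogen single bond becomes a double bond and a carbon-oxygen double bond becomes a single bond; the steps of its class, steps that start from two molecules, taken from a public data set and computed anew, all share this pattern of bonds between the same elements. Membership goes by the changing bonds and by which of them share an atom, not by what else the molecules bear; the largest member has 10 non-hydrogen atoms.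

What are the two molecules? The amine `C#[C:1][CH2:6][NH2:3]` has a chain of three carbons. C6 is its methylene carbon, bonded to N3 on one side and to C1 on the other. C1 is the inner carbon of a terminal alkyne, joined by the triple bond to a carbon with one hydrogen. N3 bears H3 and one further hydrogen. The ketone `C[C:9](=[O:7])C(C)C` has its carbonyl carbon at C9, which bears O7, a methyl group and an isopropyl group.

Where do the transferred atoms go? H3 passes from N3 to the carbonyl oxygen O7. The alkynyl group, attached through C1, passes from C6 to the carbonyl carbon C9.

What happens to the two multiple bonds at the reacting atoms? C6-N3 rises to a double bond, and C9-O7 drops to a single bond.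

What is new in the products? The imine `[CH2:6]=[NH:3]` is methanimine, with a new double bond between C6 and N3. The tertiary alcohol `C#[C:1][C:9](C)([OH:7])C(C)C` has a hydroxyl group at C9, made of O7 and H3, and the alkynyl group on that same carbon.

Which atoms take part at the saddle point? There the reacting atoms C1, C6, N3, H3, O7 and C9 form a ring of six atoms.

Both barriers are electronic energies in the gas phase, counted from the separated molecules, on geometries from B3LYP-D3(BJ)/def2-SVP. From B3LYP-D3(BJ)/def2-SVP to ωB97M-V/def2-TZVP this step's barrier goes from 44.5 kcal/mol to 54.7 kcal/mol: by +10.2 kcal/mol. Its class, 98 steps computed alike, has a median of +10.1 kcal/mol for that change, with eight of ten from +8.2 kcal/mol to +12.1 kcal/mol: this step lies inside that span. What carries over to a next step computed alike is the barrier at B3LYP-D3(BJ)/def2-SVP plus the class's median, with an allowance of 2.0 kcal/mol, as an estimate of the barrier at ωB97M-V/def2-TZVP: the sum lay that near in eight of ten or more of the steps counted. With nothing added this step's barriers at B3LYP-D3(BJ)/def2-SVP and at ωB97M-V/def2-TZVP lie 10.2 kcal/mol apart; once the median is added the distance is 0.1 kcal/mol (the sum: 54.6 kcal/mol): within the allowance. This step is itself among the 98 steps counted.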